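`C[C:4]1=[CH:8][C@@H:2](F)[O:9]1>>C[C:4](/[CH:8]=[CH:2]\F)=[O:9]`

`C[C:4]1=[CH:8][C@H:2](Br)[O:9]1>>C[C:4](/[CH:8]=[CH:2]\Br)=[O:9]`

Each of the two reactions drawn here, read from left to right, is a four-electron ring opening of a 2H-oxete.

One group is swapped between the fluoro member and the bromo member: the halogen on C2, fluorine or bromine. Each reactant is a four-membered ring of one oxygen and three carbons, with a double bond in the ring and a methyl group on one ring carbon. Labels, same for both: O9 joins C2 and C4, C4 carries the methyl and is double-bonded to C8, and C2 carries a hydrogen and the halogen. One bond breaks, O9-C2, and no bond forms. The halogen sits directly on C2, an end of that breaking bond. C4-C8 drops to a single bond, C8-C2 rises to a double bond, and O9-C4 rises to a double bond. Each product is an open-chain enone: a ketone at C4 that keeps the methyl, with the halogen on the alkene carbon C2.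

For either member a barrier is the height above the reactant at its lowest located minimum; a gap is called only where it is larger than 1.0 kcal/mol; one set of geometries, from B3LYP-D3(BJ)/def2-SVP, serves both levels; the barriers are given in electronic energy, in the gas phase. The barriers at B3LYP-D3(BJ)/def2-SVP are 30.7 kcal/mol for the fluoro member and 31.2 kcal/mol for the bromo member: the two lie 0.5 kcal/mol apart, too close to call. For the fluoro member the barrier at ωB97M-V/def2-TZVP is 34.0 kcal/mol, for the bromo member it is 35.7 kcal/mol; the fluoro member's is the lower by 1.7 kcal/mol. Between B3LYP-D3(BJ)/def2-SVP and ωB97M-V/def2-TZVP the two barriers move by +3.3 kcal/mol (the fluoro member) and +4.5 kcal/mol (the bromo member); the gap, the bromo member's barrier less the fluoro member's, goes from +0.5 kcal/mol to +1.7 kcal/mol: a move of 1.2 kcal/mol. Over 368 counted pairs, made of 264 reactions of this class, 3.5 kcal/mol is the median size of a barrier's move and 0.3 kcal/mol that of a gap's; eight of ten gaps move by 1.5 kcal/mol or less; of the 296 pairs whose gap is called at B3LYP-D3(BJ)/def2-SVP, the order at ωB97M-V/def2-TZVP is the same in 279, the reverse in none and too close to call in 17; this pair is one of those counted. With a further pair of the class in view, the gap at B3LYP-D3(BJ)/def2-SVP carries over to ωB97M-V/def2-TZVP as it is, within 1.5 kcal/mol in eight cases of ten; the barriers themselves move at least twice as far: 3.5 kcal/mol in the median against 0.3 kcal/mol; how true either level is lies outside these numbers. Worked on this pair: a move of 1.2 kcal/mol, within the allowance of 1.5 kcal/mol; at B3LYP-D3(BJ)/def2-SVP the two are too close to call; at ωB97M-V/def2-TZVP the fluoro member has the lower barrier.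

How often such an estimate holds was counted on some computed cases of the class; for further cases it may hold less often.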